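`C/[CH:8]=[CH:6]/N.N[CH:4]=[O:1]`

A ring of four reacting atoms, C8, C4, O1 and C6, stands at the saddle point of the reaction `C/[CH:8]=[CH:6]/N.N[CH:4]=[O:1]>>C[CH:8]1[CH:4](N)[O:1][CH:6]1N`. The steps of one class all share one pattern of changing bonds between the same elements; in this step a carbon-carbon bond forms, a carbon-oxygen bond forms, a carbon-carbon double bond becomes a single bond and a carbon-oxygen double bond becomes a single bond; the members are steps that start from two molecules, taken from a public data set and computed anew. For the class it counts which bonds change and which of them share an atom, nothing else in the molecules; no member has more than 10 non-hydrogen atoms. One molecule is an enamine, a chain of three carbons with its double bond between C6 and C8. C6 carries the amino group and one hydrogen, while C8 carries the methyl group and one hydrogen, and these two groups stand trans across the double bond. The other molecule is formamide, in which C4 carries an amino group and one hydrogen and is double-bonded to O1. C8-C4 forms, joining the methyl-bearing alkene carbon to the carbonyl carbon. C6-O1 forms, joining the amino-bearing alkene carbon to the carbonyl oxygen. C6-C8 drops to a single bond, and C4-O1 drops to a single bond. The product is an oxetane, a saturated ring of three carbons and one oxygen, with O1 flanked by C4 and C6. C4 and C6 each bear an amino group and one hydrogen, and C8 bears the methyl group and one hydrogen. Measured from the separated molecules, the two barriers share one level, B3LYP-D3(BJ)/def2-SVP in the gas phase, which also gave geometries and harmonic frequencies; in this class two molecules meet at the saddle point. The energy that vibrations keep at absolute zero, the zero-point energy, differs between starting point and saddle point: that difference is added to the electronic barrier. This step's barrier goes from 40.6 kcal/mol in electronic energy to 42.4 kcal/mol with zero-point energy: by +1.8 kcal/mol. Four in five of 181 counted steps of the class show a correction from +0.1 kcal/mol to +2.0 kcal/mol, median +1.0 kcal/mol; this step's correction lies inside that range. With only the electronic barrier of a further step in hand: add 1.0 kcal/mol, keep 1.0 kcal/mol as margin; at least four of five counted steps lay inside. Checked on this step itself: 41.6 kcal/mol from the rule, 42.4 kcal/mol from the calculation, a distance of 0.8 kcal/mol, inside the margin.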